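Bonds to make and break, by label, reading from the drawing: `c1ccc(Oc2cc[n:4][c:9]([N:5]=[N+:6]=[N-:8])c2)cc1>>c1ccc(Oc2cc[n:4]3[n:8][n:6][n:5][c:9]3c2)cc1`. As drawn, from left to right, this step is an azide-tetrazole ring closure. N4-N8 is the one bond to make, and the drawing has no bond to break. N4 is the ring nitrogen of the pyridine in the reactant, and N8 is the terminal nitrogen of the azide chain, which runs from C9 through N5 and N6 to N8. C9 is a ring carbon directly bonded to N4. N5 sits on C9, N6 in the middle of the chain carries the formal plus charge, and N8 carries the formal minus charge. On its other side C9 has a ring carbon bearing a hydrogen, and the next ring atom along carries the phenoxy group, an oxygen joined to a phenyl ring; that carbon stands opposite N4 in the six-membered ring. In the product the chain has closed onto N4, giving a five-membered ring of N4, N8, N6, N5 and C9: four nitrogens and one carbon. This ring shares the edge between N4 and C9 with the six-membered ring, so N4 now has three ring neighbours. The product as drawn carries no formal charges. C9-N5, a single bond in the reactant, gains double-bond character. No structure was relaxed in a solvent model: each such model acts on the gas-phase geometries as they are; barriers are told in electronic energy, at B3LYP-D3(BJ)/def2-SVP; a barrier is counted from the reactant at its lowest located minimum. From the gas phase to a conductor-like polarizable continuum model of toluene this step's barrier goes from 20.4 kcal/mol to 19.7 kcal/mol, and the shift is -0.7 kcal/mol. In the class as counted, 414 steps, the median shift of the barrier is -0.6 kcal/mol; eight of ten lie between -0.9 kcal/mol and -0.2 kcal/mol; this step belongs to those counted and lies within that span. As for a further step of this class, the barrier in the conductor-like model of toluene is estimated as the one in the gas phase less 0.6 kcal/mol, plus or minus 0.4 kcal/mol, the span's greatest distance from the median; the margin is on the shift alone, not on how true the continuum model is; the margin of this class is larger than half of its median shift (0.4 kcal/mol against 0.6 kcal/mol): in eight of ten counted steps the barrier shifts the same way, by -0.9 kcal/mol at one end and -0.2 kcal/mol at the other. Carried out on this step, the rule gives 20.4 kcal/mol less 0.6 kcal/mol, that is 19.8 kcal/mol, beside 19.7 kcal/mol computed in the conductor-like model of toluene, so that 0.1 kcal/mol lies between the two, inside the margin; with nothing taken off the gap would be 0.7 kcal/mol.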